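`C/[CH:8]=[CH:7]/[C:3](F)=[CH:5]\[CH3:6]`

A: Fluorine sits on C3, inside the chain. C6 is a methyl carbon next to C5 and bears H6, while C8, at the other end, carries the second methyl group.

B: How is the step drawn?

A: It is drawn as `C/[CH:8]=[CH:7]/[C:3](F)=[CH:5]\[CH3:6]>>C[CH2:8]/[CH:7]=[C:3](/F)[CH:5]=[CH2:6]`. H6-C6 breaks and H6-C8 forms. C5-C3 and C7-C8 each drop to a single bond, while C6-C5 and C3-C7 each rise to a double bond. The step drawn here, read from left to right, is a [1,5]-sigmatropic hydrogen shift.

B: What should one expect from the structures alone?

A: The forecaster reasoned that H6-C6 must be stretched substantially before the new bond at C8 compensates. The forecaster judged the fluorine at C3 to be a spectator. It reasoned that the substituents on the chain would alter the barrier only modestly.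

B: And the energy balance of the shift?

A: The forecaster reasoned that trading a disubstituted double bond for a monosubstituted one would cost energy. It judged the fluorinated double bond to be comparably substituted on both sides. The product should then lie above the reactant.

B: How high is the barrier, then?

A: To fix terms, unless the sentence names something else, read every energy as electronic energy at ωB97M-V/def2-TZVP on geometries from B3LYP-D3(BJ)/def2-SVP in the gas phase and every barrier as measured from the reactant at its lowest located minimum. The calculation gives a 42.1 kcal/mol barrier at ωB97M-V/def2-TZVP//B3LYP-D3(BJ)/def2-SVP in the gas phase, in electronic energy, above the reactant at its lowest located minimum. The blind forecast of 36.0 kcal/mol for the barrier in electronic energy above the reactant at its lowest located minimum at ωB97M-V/def2-TZVP//B3LYP-D3(BJ)/def2-SVP in the gas phase turned out 6.1 kcal/mol too low.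

B: That is the bare electronic energy. What comes next?

A: Zero-point energy brings a 39.4 kcal/mol barrier at ωB97M-V/def2-TZVP//B3LYP-D3(BJ)/def2-SVP in the gas phase, in electronic energy with zero-point energy, above the reactant at its lowest located minimum. Enthalpy brings a 38.6 kcal/mol barrier at ωB97M-V/def2-TZVP//B3LYP-D3(BJ)/def2-SVP in the gas phase, in enthalpy, above the reactant at its lowest located minimum.

B: And the free energy of activation?

A: That is the difference in free energy between the saddle point and the reactant. The harmonic treatment yields a 40.4 kcal/mol barrier at ωB97M-V/def2-TZVP//B3LYP-D3(BJ)/def2-SVP in the gas phase, in free energy (harmonic, 1 atm), above the reactant at its lowest located minimum.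

B: What about the low modes and the standard state?

A: Changing both, the calculation arrives at a 40.3 kcal/mol barrier at ωB97M-V/def2-TZVP//B3LYP-D3(BJ)/def2-SVP in the gas phase, in free energy (low modes after Grimme, 1 M), above the reactant at its lowest located minimum.

B: Now keep the geometries and change the method.

A: The barrier in electronic energy above the reactant at its lowest located minimum in the gas phase, always with the saddle point and the minima on both sides as optimised at B3LYP-D3(BJ)/def2-SVP, comes to 39.1 kcal/mol at B3LYP-D3(BJ)/def2-SVP, 40.1 kcal/mol at B3LYP-D3(BJ)/def2-TZVP, 37.6 kcal/mol at PBE0-D3(BJ)/def2-SVP, 40.7 kcal/mol at ωB97X-D/def2-SVP and 42.1 kcal/mol at ωB97M-V/def2-TZVP.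

B: And a continuum around the molecule?

A: The barrier, counted from the reactant at its lowest located minimum, moves by 0.1 kcal/mol on the way from the gas phase into a conductor-like polarizable continuum model of acetonitrile, at B3LYP-D3(BJ)/def2-SVP, in electronic energy: the two values count as about the same.

B: Where does the step lead?

A: The path ends with a 3.4 kcal/mol reaction energy at ωB97M-V/def2-TZVP//B3LYP-D3(BJ)/def2-SVP in the gas phase, in electronic energy, between the minima at the two ends of the path. The blind forecast of 2.0 kcal/mol for the reaction energy in electronic energy between the reactant and the product, each at its lowest located minimum at ωB97M-V/def2-TZVP//B3LYP-D3(BJ)/def2-SVP in the gas phase turned out 1.2 kcal/mol too low, which counts as a hit.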